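How do I get from this drawing to its reaction energy, and what margin do I keep on a further step?

Start with what the drawing shows at the reacting atoms: `O=C(C(F)(F)F)[C:2](COC/[CH:8]=[CH:9]/[CH:5]=[CH2:1])=[CH2:6]>>O=C(C(F)(F)F)[C@@:2]12COC[C@H:8]1[CH:9]=[CH:5][CH2:1][CH2:6]2`.

The step drawn here, read from left to right, is an intramolecular Diels-Alder reaction.

The trifluoroacetyl group, a carbonyl carbon bearing a trifluoromethyl group, sits on C2, one end of the double bond C6-C2. C6, the other end of that double bond, is a methylene end. The diene runs from C8 to C1: C9-C8 and C1-C5 are its two double bonds, C5-C9 is the single bond between them, and C9-C8 is drawn trans. C1 is the diene's methylene end. Three atoms link C8 to C2: a methylene group, the ether oxygen and a second methylene group.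

Each side of the arrow holds one molecule, an open chain on the left and a bicyclic compound on the right. Two bonds form: C1-C6 joins the two methylene ends, and C8-C2 joins the tethered end of the diene to the carbon bearing the trifluoroacetyl group. C1-C5, C9-C8 and C6-C2 each drop to a single bond, and C5-C9 rises to a double bond. The product contains a six-membered carbocycle with one double bond, fused to a five-membered ring that holds the oxygen. The two rings share C8-C2. In the product, C2 has no hydrogen and C8 has one, and the drawing fixes the configuration at both.

Throughout this class one molecule becomes another; each reaction energy is the difference between the reactant and the product, each at its lowest located minimum: what the product side has, less what the reactant side has; a single level serves throughout, B3LYP-D3(BJ)/def2-SVP in the gas phase, for geometries and harmonic frequencies too; free energies are for ideal gases at 298.15 K, each species at 1 atm.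

For this step the calculation gives a reaction energy of -27.2 kcal/mol in electronic energy and of -18.8 kcal/mol in free energy: its correction is +8.4 kcal/mol.

Zero-point energy and thermal enthalpy give +2.2 kcal/mol of the correction, the entropy term +6.2 kcal/mol.

Whatever the class, over 14,077 computed steps in which one molecule becomes another, the largest with 26 non-hydrogen atoms, the correction has a median of 0.0 kcal/mol, and four in five lie between -1.7 kcal/mol and +2.8 kcal/mol; so a step of no known class is estimated by its electronic reaction energy unchanged, with 2.8 kcal/mol as the margin.

For the 360 steps counted in this class alone the correction has a median of +7.5 kcal/mol and spans +6.3 kcal/mol to +9.1 kcal/mol in four cases of five; the step told here stands inside that range.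

For a further step of the class: add 7.5 kcal/mol to its electronic reaction energy to obtain the one in free energy; margin 1.6 kcal/mol, as far as that range reaches from the median; both margins are on the correction between the two kinds of energy, neither on the level's own error.

Here the rule by the count of molecules leaves -27.2 kcal/mol as it stands, and the calculation gives -18.8 kcal/mol: a gap of 8.4 kcal/mol, outside that rule's margin of 2.8 kcal/mol.

The class's rule, worked likewise: -27.2 kcal/mol plus 7.5 kcal/mol gives -19.7 kcal/mol, 0.9 kcal/mol from the computed -18.8 kcal/mol, inside the class's margin of 1.6 kcal/mol; on this step the class's rule is the closer of the two.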